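`CC[C:9]1=[CH:4][S:2][C@H:7]1C`

What becomes of S2-C7 and the bonds around it in `CC[C:9]1=[CH:4][S:2][C@H:7]1C>>CC/[C:9]([CH:4]=[S:2])=[CH:7]\C`?

As drawn, from left to right, this step is a four-electron ring opening of a 2H-thiete.

S2-C7 breaks, and no new pair of atoms is joined. S2-C4 rises to a double bond, C9-C7 rises to a double bond, and C4-C9 drops to a single bond. The reactant is a four-membered ring of one sulfur and three carbons, with one double bond in the ring. In it, C7 is a stereocentre carrying a methyl group and a hydrogen, C9 carries an ethyl group, and C4 carries a hydrogen. The product is an open chain, a thioaldehyde whose carbon C4 is attached to C9. Its C9-C7 double bond is drawn with the methyl group on C7 cis to the ethyl group on C9, and C7 is a stereocentre no longer.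

The geometries come from B3LYP-D3(BJ)/def2-SVP and stay the same at both levels; each reaction energy is taken between the reactant and the product, each at its lowest located minimum; electronic energies in the gas phase are used throughout.

For this step the calculation gives a reaction energy of -4.8 kcal/mol at M06-2X/def2-TZVP and of -3.4 kcal/mol at ωB97M-V/def2-TZVP, a shift of +1.4 kcal/mol.

For this class (106 counted steps), the shift has its median at +1.4 kcal/mol; +0.6 kcal/mol to +2.1 kcal/mol holds eight of ten; this step, one of those counted, lies inside that span.

Given a further step of the class, add 1.4 kcal/mol to the value at M06-2X/def2-TZVP, and the result estimates that step's reaction energy at ωB97M-V/def2-TZVP, usually to within 0.8 kcal/mol, that span's farthest reach from its median; it is the shift's spread that the margin measures: how near either level comes to the true value is another matter; a margin of more than half the median (0.8 kcal/mol on 1.4 kcal/mol) leaves the sign of the shift settled in eight cases of ten and its size open between +0.6 kcal/mol and +2.1 kcal/mol: what carries over is which way, not how far.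

Worked on this step, -4.8 kcal/mol plus 1.4 kcal/mol makes -3.4 kcal/mol: the value at ωB97M-V/def2-TZVP, to the tenth; the rule aside, 1.4 kcal/mol separates the value at M06-2X/def2-TZVP from the value at ωB97M-V/def2-TZVP.

How often such an estimate holds was counted on some computed cases of the class; for further cases it may hold less often.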